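`CC(C)[C:2](=[O:8])[SiH3:3]`

An isopropyl group and a silyl group, Si3 with its three hydrogens, sit on the carbonyl carbon C2 of `CC(C)[C:2](=[O:8])[SiH3:3]`. The molecule is a neutral carbonyl compound with silicon bonded directly to the carbonyl carbon. The carbonyl oxygen O8 is joined to C2 by a double bond and carries no other substituent. Si3 and O8 are both attached to C2 in this structure, and no bond joins them to each other. The branching carbon of the isopropyl group stands directly next to C2, with two methyl groups on it. In the reaction silicon moves from carbon to oxygen: Si3-O8 forms and Si3-C2 breaks in the same step, and C2-O8 drops to a single bond. The product, `CC(C)[C:2][O:8][SiH3:3]`, is a neutral carbene: C2 now has two bonds, one to the isopropyl group and one to O8, and O8 now bears the silyl group.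

The numbers of 48 reactions of our own computing, each, as drawn, a 1,2-shift of silicon from carbon to oxygen in an acylsilane, stand together on a card (a summary in numbers, counted over reactions of one class) of this reaction's class; these reactions all start from an acylsilane with three hydrogens or three methyl groups on silicon, or an acetylsilane with two hydrogens and a carbon group on silicon. The level is ωB97M-V/def2-TZVP//B3LYP-D3(BJ)/def2-SVP in the gas phase, the energies are electronic, and a barrier counts from the minimum at the reactant end of the path. The card's median barrier is 29.3 kcal/mol, and eight of ten of its barriers lie between 27.7 kcal/mol and 30.5 kcal/mol. How far the median of the others carries as an estimate, the members show: left out in turn and given it, they are missed by 0.9 kcal/mol on the mean; for 85% of them it lies within two kcal/mol. Without this reaction in the count the card's median, its estimate, is 29.3 kcal/mol. Computed for this reaction itself, the barrier is 30.2 kcal/mol. Held against the range that eight in ten of the card's barriers fill, this barrier lies inside it. By 0.9 kcal/mol the estimate is too low: a miss about as large as the card's mean error, 0.9 kcal/mol. At the saddle point, Si3-O8: between 1.81 Å and 1.89 Å in eight of ten of the card's reactions, 1.84 Å by the card's estimate, 1.80 Å in the calculation; Si3-C2: between 2.04 Å and 2.09 Å in eight of ten of the card's reactions, 2.06 Å by the card's estimate, 2.10 Å in the calculation.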